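Between the labelled atoms of `C=CC[N+:6](=[CH2:4])[O-:2].FC(F)(F)[CH:9]=[CH2:3]>>C=CC[N:6]1[CH2:4][CH2:3][C@@H:9](C(F)(F)F)[O:2]1`, the new bonds to be made are C4-C3 and O2-C9. The step drawn here, read from left to right, is a 1,3-dipolar cycloaddition of a nitrone to an alkene. The nitrone `C=CC[N+:6](=[CH2:4])[O-:2]` carries a formal positive charge on N6 and a formal negative charge on O2. N6 has three neighbours: the methylene carbon C4, joined to it by a double bond, then O2, and an allyl group. The alkene `[CH2:3]=[CH:9]C(F)(F)F` has an unsubstituted methylene end, C3, and a methine carbon, C9, which bears the trifluoromethyl group. In the product `C=CC[N:6]1[CH2:4][CH2:3][C@@H:9](C(F)(F)F)[O:2]1`, C4-N6 drops to a single bond, C3-C9 drops to a single bond, and no formal charge remains. The five-membered ring of the product holds N6, C4, C3, C9 and O2 in that order, with C4 and C3 as adjacent methylene groups. C9 is a stereocentre in this ring, surrounded by O2, C3, the trifluoromethyl group and a hydrogen, and the product is drawn as a single enantiomer. Every barrier here is an electronic energy at B3LYP-D3(BJ)/def2-SVP; the structures are the gas-phase ones throughout, and a solvent model is laid on them in single-point calculations; a barrier is counted from the separated molecules. This step's barrier stands at 3.2 kcal/mol in the gas phase and at 5.7 kcal/mol in a conductor-like polarizable continuum model of acetonitrile: the change of medium shifts the barrier by +2.5 kcal/mol. In the class as counted, 489 steps, the shift of the barrier has +3.0 kcal/mol as its median and +1.6 kcal/mol to +4.4 kcal/mol as the span of eight in ten; this step, itself counted, lies within that span. If a further step of this class is in question, to get the barrier in the conductor-like model of acetonitrile, add 3.0 kcal/mol to the one in the gas phase, plus or minus 1.4 kcal/mol, the farthest that the span runs from its median; that margin is on the change of medium alone. Carried out on this step, the rule gives 3.2 kcal/mol plus 3.0 kcal/mol, that is 6.2 kcal/mol, beside 5.7 kcal/mol computed in the conductor-like model of acetonitrile, a distance of 0.5 kcal/mol, inside the margin; without the 3.0 kcal/mol of the rule the gap is 2.5 kcal/mol.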